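Start with what sits at the two ends of the chain in `COC[C:8](/[CH:4]=[CH:2]\[CH:9]=[CH:5]\C)=[C:6]=O>>COC[C:8]1=[CH:4][CH:2]=[CH:9][C@H:5](C)[C:6]1=O`: a methoxymethyl group on C8, and a methyl group and a hydrogen on C5. The step drawn here, read from left to right, is a six-electron ring closure of a dienylketene to a cyclohexa-2,4-dienone. What do you have on the left? An open chain: the ketene unit runs from C8 through C6 to its oxygen, and C8 is joined to a diene with double bonds at C4-C2 and C9-C5. And on the right? A ring, with C8, C4, C2, C9, C5 and C6 in sequence and a ketone at C6. Which bond is new? C6-C5, and it closes the ring. Which bonds are gone? None breaks outright, but the double bonds shift: C6-C8 drops to a single bond, C4-C2 drops to a single bond and C9-C5 drops to a single bond, while C8-C4 rises to a double bond and C2-C9 rises to a double bond. What happens at the two carbons of the new bond? C5, doubly bonded on the left, is a saturated ring carbon on the right, and with its methyl group and hydrogen it is a stereocentre, drawn in one configuration. C6, a ketene carbon on the left, is the ketone carbon on the right. In this class one molecule becomes another; for both reaction energies the reactant side's energy is taken off the product side's: a difference between the reactant and the product, each at its lowest located minimum; the level is B3LYP-D3(BJ)/def2-SVP in the gas phase, for geometries and harmonic frequencies too. This step's reaction energy is -26.7 kcal/mol in electronic energy and -24.9 kcal/mol with zero-point energy: a correction of +1.8 kcal/mol. With the count of molecules unchanged no vibration is won from free motion or lost to it; each vibration holds zero-point energy even at absolute zero, and the correction comes from how stiff the vibrations are on either side. For the 14,077 computed steps of whatever class in which one molecule becomes another, the largest with 26 non-hydrogen atoms, the corrections have their median at 0.0 kcal/mol; -0.9 kcal/mol to +1.8 kcal/mol holds four in five; for a step whose class is not counted, that gives: the electronic reaction energy as it stands, margin 1.8 kcal/mol. Set apart as this class, 127 counted steps show a median correction of +1.8 kcal/mol, with +1.6 kcal/mol to +2.3 kcal/mol for four in five; this step lies inside that range. For a further step of the class: add 1.8 kcal/mol to its electronic reaction energy to obtain the one with zero-point energy; margin 0.5 kcal/mol, that range's farthest reach from its median; it is the correction's spread that the margin measures: how accurate the reaction energy is at this level is another matter. Here the rule by the count of molecules leaves -26.7 kcal/mol as it stands, and the calculation gives -24.9 kcal/mol: a gap of 1.8 kcal/mol, inside that rule's margin of 1.8 kcal/mol. The class's rule on this step: -26.7 kcal/mol plus 1.8 kcal/mol gives -24.9 kcal/mol, which is the computed value to the tenth; on this step the class's rule is the closer of the two.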